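Let us start with what is drawn. The reactant `C1C[CH2:7][C:9]1=[N:5][OH:6]` is a four-membered carbon ring in which one ring carbon, C9, carries a double bond to N5 outside the ring. N5 bears the hydroxyl group, O6 with H6. Next to C9 in the ring sits the methylene carbon C7, and one of its hydrogens is H7. The products are `[H][H]` and `O=NC1=CCC1`.

Now the bonds. H6-H7 forms. C7-H7 breaks and O6-H6 breaks. In the drawing C9-C7 rises to a double bond, N5-C9 drops to a single bond, and O6-N5 rises to a double bond. If we walk round from H7 through C7, C9, N5 and O6 to H6, we count a ring of six reacting atoms at the transition state.

What would one expect from the structures alone? The forecaster reasoned that the two hydrogens leave in one cyclic shift of electrons, and it expected no ionic intermediate and no resting point on the way. The forecaster judged that two bonds to hydrogen are given up and that the new bond between the hydrogens should repay them only in part. It reasoned further that the nitroso product should lie above the oxime, so the transition state was expected to look like the products. The forecaster thought the hydroxyl hydrogen the mobile one, so the new bond between the hydrogens should be largely made while the bond from the ring carbon to its hydrogen would only be stretched. The forecaster held that losses of dihydrogen involving plain carbon positions should cost a great deal, but it was mistaken to count C7 as plain: this carbon, the only one that gives up a hydrogen, is alpha to the oxime group.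

We need two conventions at the board. On energies: energies are given in electronic energy at B3LYP-D3(BJ)/def2-SVP in the gas phase, unless something else is named, and a barrier is counted from the minimum at the reactant end of the path. On the electronic bookkeeping: charges are IAO charges and bond orders are Wiberg bond orders in the IAO basis.

Now we walk the path from the oxime end, and we watch the three bonds that involve the two hydrogens. On the climb the calculation gives this situation for them: at 28% of the stretch of the path in which the bonds change the electronic energy at B3LYP-D3(BJ)/def2-SVP in the gas phase is 58.2 kcal/mol above the minimum at the reactant end of the path, with H6-H7 at 1.09 Å (bond order 0.28), C7-H7 at 1.55 Å (0.58), O6-H6 at 1.24 Å (0.58).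

Where does the top of the path stand? The calculation says that the transition state comes at 51% of the stretch of the path in which the bonds change. On its position: the blind forecast that the transition state would be late holds: judged by how far the bond changes have come, the transition state is late.

How high is that top? The calculation gives a barrier of 68.1 kcal/mol in electronic energy above the minimum at the reactant end of the path at B3LYP-D3(BJ)/def2-SVP in the gas phase. On the same geometries the second method gives a barrier of 75.8 kcal/mol in electronic energy above the minimum at the reactant end of the path at ωB97M-V/def2-TZVP//B3LYP-D3(BJ)/def2-SVP in the gas phase. On the height: the blind forecast of 60.0 kcal/mol for the barrier in electronic energy above the minimum at the reactant end of the path at B3LYP-D3(BJ)/def2-SVP in the gas phase came out 8.1 kcal/mol too low.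

Next we ask about the timing of the bonds that involve the two hydrogens. For the carbon side, C7-H7 is half changed at 34% of the stretch of the path in which the bonds change. For the new bond, H6-H7 is half changed at 41% of that stretch. On the sequence: the blind forecast that H6-H7 would change before C7-H7 along the path has the numbers leaning against it: they put C7-H7 ahead, though not by enough on every measure for a firm call.

Does the path pause anywhere between the two ends? On its shape: the forecast that the path would run in one stage holds: along the path the bonds change in one stage.

What remains is the product end, where we look at the separation of the two hydrogens from C7 and O6; the calculation shows that at 96% of the stretch of the path in which the bonds change the electronic energy at B3LYP-D3(BJ)/def2-SVP in the gas phase is 59.4 kcal/mol above the minimum at the reactant end of the path, with H6-H7 at 0.75 Å (bond order 0.92), C7-H7 at 2.28 Å (0.03), O6-H6 at 1.88 Å (0.06).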